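Let us take this case from the side of somebody who has no numbers. What could the forecaster see? The two drawn structures, the list of bonds that change, and the method that was to be used. What could it not see? Any energy, any length, any bond order from the calculation.

Look at the reactant yourself, `[H]/N=[C:9]1\N[C@:2]1(N)[C@:1](C)(O)[O:8]C`. C9 and C2 belong to a ring of three atoms, closed by a nitrogen. C9 bears an imine nitrogen outside the ring. C2 bears an amino group and the carbon C1. C1 bears a methyl group, a hydroxyl group and the methoxy oxygen O8. Now the product, `[H]/N=[C:9](\N/[C:2](N)=[C:1](/C)O)[O:8]C`. The small ring is gone. C9-C2 breaks, C1-O8 breaks, C9-O8 forms, and C2-C1 rises to a double bond. Which atoms take part? C9, C2, C1 and O8, a ring of four atoms at the transition state.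

How did the forecaster argue from there? The forecaster reasoned that the hydroxyl oxygen on C1 would help the methoxy oxygen to leave. It reasoned that the amino group on C2 would feed the emerging double bond. C9 was expected to become electron poor as its ring bond stretched, and it should then welcome the incoming oxygen. The forecaster pictured the transition state as ionic, with a methoxide bridging the two carbons. On the barrier, the forecaster thought that three bonds changing at once should cost something, and it expected the opening of the small ring to help. On the lengths, the forecaster expected C1-O8 to be stretched and guessed that C9-O8 would be the longer of the two. The forecaster judged that bond making and bond breaking would be balanced, so that the transition state should be central.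

Now to the calculation, geometry first. The saddle point shows C9-C2 at 1.58 Å and C1-O8 at 1.94 Å and C9-O8 at 1.65 Å at the transition state. On the two bonds to oxygen: C1-O8 at the transition state, 1.94 Å, is longer than C9-O8, 1.65 Å.

How far has each bond changed? A word on the measure: the bond orders are of Wiberg's kind, in the IAO basis and the charges are IAO charges, at B3LYP-D3(BJ)/def2-SVP on the data set's geometries. The calculation gives C9-C2 with a bond order of 0.69 at the transition state and C1-O8 with a bond order of 0.38. It gives C9-O8 with a bond order of 0.57 and C2-C1 with a bond order of 1.08. In shares of the change, C9-C2 stands at 25% of its change in bond order, C1-O8 stands at 60% of its change in bond order, and C9-O8 stands at 55% of its change in bond order. On the ring bond: at the transition state, C9-C2 is less advanced than C1-O8, and at the transition state, C9-O8 is further along than C9-C2. On the average: the three forming and breaking bonds have made 47% of their change in bond order on average at the transition state.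

And the charges on the four atoms? The calculation gives a charge of 0.36 e on C9 and a charge of -0.39 e on O8. It also gives a charge of 0.37 e on C1 and a charge of 0.10 e on C2.

Now you need energies, and with them a convention: barriers are counted from the reactant as the data set optimised it on its own; unless something else is named they are given in electronic energy, in the gas phase, at B3LYP-D3/TZVP. The RGD1 data set reports no path followed from this saddle point at a DFT level; it assigned the saddle point to this reaction with a trained classifier; the energies, at B3LYP-D3/TZVP, are the set's own, and the bond orders and charges are ours, at B3LYP-D3(BJ)/def2-SVP on the set's geometries. The data set lists this step in the opposite direction: the side told here as the reactant is the one that it lists as the product, and the barrier told here is counted from the data set's own energies of the saddle point and of that side.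

How high is the climb? The calculation gives a barrier in electronic energy at B3LYP-D3/TZVP in the gas phase (above the reactant as the data set optimised it on its own) that comes to 58.2 kcal/mol. Between the two sides it gives a -31.2 kcal/mol reaction energy in electronic energy at B3LYP-D3/TZVP in the gas phase (between the molecules of the two sides, each as the data set optimised it on its own). For the way back it gives a reverse barrier in electronic energy at B3LYP-D3/TZVP in the gas phase (above the product as the data set optimised it on its own) that comes to 89.4 kcal/mol.

That leaves the verdicts, item by item. On the barrier: the blind forecast of 34.0 kcal/mol for the barrier in electronic energy at B3LYP-D3/TZVP in the gas phase (above the reactant as the data set optimised it on its own) lies 24.2 kcal/mol under the calculated value. On the breaking bond to oxygen: the blind forecast of 2.02 Å for C1-O8 at the transition state is 0.08 Å longer than the calculated value and counts as a hit. On the forming bond to oxygen: the forecast of 2.15 Å for C9-O8 is 0.50 Å longer than the calculated value. On the position of the transition state: the blind forecast that the transition state would be central holds: this is a central transition state.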